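The bonds to be made and broken can be read from the labels of the reaction `[BH3-:3][NH3+:5].N#Cc1ccc([C:1](C(F)(F)F)=[O:8])cc1>>[BH2:3][NH2:5].N#Cc1ccc([C@H:1](C(F)(F)F)[OH:8])cc1`: H5-O8 and H3-C1 form, H5-N5 and B3-H3 break. As drawn, from left to right, this step is a transfer of two hydrogens from an amine borane to a carbonyl group. The amine borane is `[BH3-:3][NH3+:5]`, ammonia borane, a molecule with B3 bonded directly to N5. As drawn, B3 carries a formal negative charge and N5 a formal positive charge. B3 bears three hydrogens, among them H3, and N5 bears three hydrogens, among them H5. The two hydrogens that leave thus sit on neighbouring atoms, one on boron and one on nitrogen. The other reactant, `N#Cc1ccc([C:1](=[O:8])C(F)(F)F)cc1`, is a ketone. Its carbonyl carbon C1 is double-bonded to O8 and also holds a trifluoromethyl group and a six-membered benzene ring, and that ring carries a cyano group para to C1. Neither C1 nor O8 bears a hydrogen in this reactant. H3 passes from B3 to C1, H5 passes from N5 to O8, and C1-O8 drops to a single bond. New in the alcohol `N#Cc1ccc([C@@H:1]([OH:8])C(F)(F)F)cc1` is the hydroxyl group made of O8 and the former H5. C1 now bears the former H3, O8, the trifluoromethyl group and the ring, four different substituents in one drawn configuration. In the second product, `[BH2:3][NH2:5]`, B3 and N5 are still bonded to each other, each bears two hydrogens, and both are formally neutral. Both barriers are electronic energies in the gas phase, counted from the complex of the two partners, on geometries from B3LYP-D3(BJ)/def2-SVP. From the separated molecules this step's barrier at B3LYP-D3(BJ)/def2-SVP reads -5.2 kcal/mol: the minus sign means that the saddle point lies below them; they first bind to a complex 11.4 kcal/mol below them, and from that complex the barriers here are counted. Keep basis-set superposition in mind: with a double-zeta basis, partners that sit close use each other's basis functions, so the complex and the saddle point both come out a few kcal/mol too low relative to the separated molecules. From B3LYP-D3(BJ)/def2-SVP to B3LYP-D3(BJ)/def2-TZVP this step's barrier goes from 6.2 kcal/mol to 7.8 kcal/mol: by +1.6 kcal/mol. In its class, 155 steps computed alike, the same change comes to +1.4 kcal/mol in the median and to between +0.7 kcal/mol and +1.9 kcal/mol in eight of ten: this step lies inside that span. A next step of this class computed alike: its barrier at B3LYP-D3(BJ)/def2-SVP plus the class's median, give or take 0.7 kcal/mol, is what to expect at B3LYP-D3(BJ)/def2-TZVP: it held in eight of ten or more of these steps. This step's own sum, 7.6 kcal/mol, misses its barrier at B3LYP-D3(BJ)/def2-TZVP by 0.2 kcal/mol: within the allowance; without the median added the miss is 1.6 kcal/mol; this step is one of the 155 steps counted.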